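I start with what is drawn. The diene is `C1CC1[C:4]([CH:2]=[CH2:7])=[CH2:3]`. C4 carries a cyclopropyl ring, a ring of three carbons. C4 is joined to C2, and the two methylene ends are C3 and C7. The other molecule is `O=C[C:9](Cl)=[CH2:8]`. Here C9 carries a chlorine atom and the aldehyde group, and C8 is a plain methylene end.

Now the product, `O=C[C@:9]1(Cl)[CH2:3][C:4](C2CC2)=[CH:2][CH2:7][CH2:8]1`. I read the bonds one at a time. C7-C8 forms. C3-C9 forms. That makes two new bonds. C7-C2 drops to a single bond. C4-C3 drops to a single bond. C8-C9 drops to a single bond. C2-C4 rises to a double bond. C9 ends up with four different neighbours, chlorine and the aldehyde group among them. The product holds a ring of six carbons, with the cyclopropyl ring still on C4.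

At the saddle point the reacting atoms form a ring of six atoms. The diene is s-cis there, and the approach is exo. The geometries come from B3LYP-D3(BJ)/def2-SVP, for the saddle point and for the minima on both sides alike. All other levels are single points on those geometries.

How high is the barrier? And how does the number differ between these levels? I fix the convention before any energy: barriers are counted from the separated molecules; unless something else is named they are given in electronic energy, in the gas phase, at B3LYP-D3(BJ)/def2-SVP.

The shifts come next, one level at a time. I begin with the same basis set: set against B3LYP-D3(BJ)/def2-SVP, B3LYP/def2-SVP//B3LYP-D3(BJ)/def2-SVP raises the barrier, counted from the separated molecules, by 10.2 kcal/mol, both in electronic energy in the gas phase. Then I turn to another basis set: set against B3LYP-D3(BJ)/def2-SVP, B3LYP-D3(BJ)/6-31G(d)//B3LYP-D3(BJ)/def2-SVP moves the barrier, counted from the separated molecules, by 0.2 kcal/mol, which counts as about the same, both in electronic energy in the gas phase. On to the next basis set: set against B3LYP-D3(BJ)/def2-SVP, B3LYP-D3(BJ)/def2-TZVP//B3LYP-D3(BJ)/def2-SVP raises the barrier, counted from the separated molecules, by 3.7 kcal/mol, both in electronic energy in the gas phase. The remaining level closes the round: set against B3LYP-D3(BJ)/def2-SVP, ωB97M-V/def2-TZVP//B3LYP-D3(BJ)/def2-SVP raises the barrier, counted from the separated molecules, by 8.2 kcal/mol, both in electronic energy in the gas phase.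

Now the barriers themselves, in that same order of levels: on the geometries optimised at B3LYP-D3(BJ)/def2-SVP, the saddle point's and those of the minima on both sides, the barrier in electronic energy above the separated molecules in the gas phase comes to 7.6 kcal/mol at B3LYP-D3(BJ)/def2-SVP, 17.8 kcal/mol at B3LYP/def2-SVP, 7.8 kcal/mol at B3LYP-D3(BJ)/6-31G(d), 11.4 kcal/mol at B3LYP-D3(BJ)/def2-TZVP and 15.8 kcal/mol at ωB97M-V/def2-TZVP.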